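The groups at the reacting atoms can be read off the drawing: `[CH:6]#[N+:3][CH2-:2].C/[CH:9]=[N:8]/C>>C[C@H:9]1[CH:6]=[N:3][CH2:2][N:8]1C`. The step drawn here, read from left to right, is a 1,3-dipolar cycloaddition of a nitrile ylide to an imine. In the ylide, C6 carries one hydrogen and a triple bond to N3, which bears the formal positive charge; C2, the methylene end joined to N3, bears the formal negative charge. In the imine, C9 carries a hydrogen and a methyl group and is doubly bonded to N8, whose other substituent is a methyl group. The new bonds are C6-C9, carbon to carbon, and C2-N8, carbon to nitrogen. C9-N8 drops to a single bond, and the triple bond at C6 becomes a double bond to N3. The product is a neutral five-membered ring with C9 drawn as a stereocentre. The barriers told here are electronic energies, all at B3LYP-D3(BJ)/def2-SVP; every structure stays as optimised in the gas phase; a solvent model changes the energy alone; the zero of every barrier is the separated molecules. From the gas phase to a conductor-like polarizable continuum model of toluene this step's barrier goes from 5.9 kcal/mol to 7.2 kcal/mol, a shift of +1.3 kcal/mol with the change of medium. With 31 steps of this class counted, the same change of medium shifts the barrier by +0.9 kcal/mol in the median, and by +0.4 kcal/mol to +1.6 kcal/mol in eight of ten; this step belongs to those counted and lies within that span. For a further step that belongs to this class, add 0.9 kcal/mol to its barrier in the gas phase to estimate the one in the conductor-like model of toluene; the margin on that is 0.7 kcal/mol (so far does the span reach from its median); that margin is on the change of medium alone; the margin of this class is larger than half of its median shift (0.7 kcal/mol against 0.9 kcal/mol): in eight of ten counted steps the barrier shifts the same way, by +0.4 kcal/mol at one end and +1.6 kcal/mol at the other, so the class gives the direction and not the size. Worked through for this step, 5.9 kcal/mol plus 0.9 kcal/mol equals 6.8 kcal/mol, while the conductor-like model of toluene gives 7.2 kcal/mol; the gap, 0.4 kcal/mol, lies inside the margin; without the 0.9 kcal/mol of the rule the gap is 1.3 kcal/mol.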